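Student: How high is the barrier when `[CH2:6]=[CH:5][O:7][CH2:2][C:9](=[CH2:1])C1OCCO1` rearranges to `C=C(CCC=O)C1OCCO1`, and what does the transition state look like?

Tutor: Let me begin with a forecaster who saw only the two structures and had no computer at hand. The forecaster thought of a rearrangement in which all the bond changes would happen in one cyclic array of six atoms. These atoms are C1, C9, C2, O7, C5 and C6. As drawn, the O7-C2 bond breaks and the C6-C1 bond forms. C5-O7 rises to a double bond, and C2-C9 rises to a double bond as well. C6-C5 drops to a single bond, and so does C9-C1. The five-membered acetal ring hangs on C9, the middle carbon of the allyl part.

That position mattered to the forecaster. The forecaster reasoned that a group on the middle carbon would have little say over the bonds at the two ends. The forecaster judged the acetal ring to be close to an ordinary alkyl group in its electronic effect. The barrier was therefore expected to lie near that of the parent ether without any substituent.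

On the geometry, the forecaster argued that the carbon-oxygen bond should be the weaker and more polar one. It was expected to be stretched moderately at the transition state, while the new carbon-carbon contact should still be long. The forecaster assumed that the acetal group would push the transition state toward neither end of the path, so the forecaster concluded that it would be central.

Now to the calculation, starting with the geometry. The reacting atoms form a ring of six atoms at the saddle point, in a chair shape. The bond that breaks starts out as O7-C2 at 1.42 Å at the reactant end of the path. In the optimised saddle point we find O7-C2 at 1.91 Å at the transition state. The forecast of 1.95 Å for O7-C2 came out 0.04 Å too long, which counts as a hit. The other end of the ring has C6-C1 at 2.35 Å. For this contact, the forecast of 2.25 Å for C6-C1 came out 0.10 Å too short, which counts as a hit. Once the rearrangement is over, the finished bond is C6-C1 at 1.55 Å at the product end of the path.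

Distances alone do not tell us how far each bond has come, and for that we turn to bond orders. A word on what they mean: the bond orders are of Wiberg's kind, in the IAO basis and the charges are IAO charges, at B3LYP-D3(BJ)/def2-SVP. The saddle point shows O7-C2 with a bond order of 0.45 at the transition state and C6-C1 with a bond order of 0.31. Counted as progress, O7-C2 has made 52% of its change in bond order, and C6-C1 has made 32% of its change in bond order. The two forming and breaking bonds have made 42% of their change in bond order on average. As to where the saddle point lies on the path, the blind forecast that the transition state would be central holds: the transition state is central.

You also asked about the height. Here is the convention: barriers are counted from the minimum at the reactant end of the path; unless something else is named they are given in electronic energy with zero-point energy, in the gas phase, at ωB97M-V/def2-TZVP//B3LYP-D3(BJ)/def2-SVP. The rearrangement comes with a -17.9 kcal/mol reaction energy in electronic energy with zero-point energy between the minima at the two ends of the path at ωB97M-V/def2-TZVP//B3LYP-D3(BJ)/def2-SVP in the gas phase. The climb to the chair comes out as a 30.3 kcal/mol barrier in electronic energy with zero-point energy above the minimum at the reactant end of the path at ωB97M-V/def2-TZVP//B3LYP-D3(BJ)/def2-SVP in the gas phase. Regarding that height, the blind forecast of 29.0 kcal/mol for the barrier in electronic energy with zero-point energy above the minimum at the reactant end of the path at ωB97M-V/def2-TZVP//B3LYP-D3(BJ)/def2-SVP in the gas phase came out 1.3 kcal/mol too low, which counts as a hit.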